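Which bonds have to be made and broken between the labelled atoms of `CCC[C:2]([N-:9][N+:5]#[C:3]C)=[O:8]>>CCC[c:2]1[n:9][n:5][c:3](C)[o:8]1`? As drawn, from left to right, this step is a ring closure of an N-acyl nitrile imine to a 1,3,4-oxadiazole.

Take the reactant as you see it drawn, an open chain with no ring anywhere. C2 has a double bond to O8 and a single bond to N9. N9 bears the formal negative charge and is joined to N5, which bears the formal positive charge. N5 in turn is tied to C3 by a triple bond.

So what has to be made? One new bond: C3-O8 forms, and that joins O8 to the carbon at the far side of the two nitrogen atoms. What has to be broken? Count the bonds and you find that none is drawn as parting, as every pair of atoms bonded in the reactant is still bonded in the product. Three bonds change their order instead. Write the product with localised bonds and you can follow each of them. C2-O8 drops to a single bond. N9-C2 rises to a double bond. C3-N5 drops from a triple bond to a double bond.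

What sits at the reacting atoms beyond that? C2 carries a propyl group and C3 carries a methyl group, and each group stays on its carbon. No hydrogen atom changes its place in this step.

What is new in the product? It has a five-membered ring, closed by C3-O8, with O8 now bonded to both carbons, and the two formal charges are gone.

Gas phase, electronic energies, barriers from the reactant at its lowest located minimum; the geometries come from B3LYP-D3(BJ)/def2-SVP. -1.1 kcal/mol: by so much this step's barrier moves from B3LYP-D3(BJ)/def2-SVP, 7.2 kcal/mol, to B3LYP-D3(BJ)/def2-TZVP, 6.1 kcal/mol. Over 97 steps of the class, computed alike, that change has a median of -0.2 kcal/mol; its middle eight tenths run from -0.9 kcal/mol to -0.1 kcal/mol: this step lies under the lower end of that span. The class's median move, -0.2 kcal/mol, is small: what counts on a next step of this class computed alike is the allowance: the barrier at B3LYP-D3(BJ)/def2-SVP with the median added came within 0.7 kcal/mol of the barrier at B3LYP-D3(BJ)/def2-TZVP in eight of ten or more of these steps. For this step the sum did not come within the allowance: 7.0 kcal/mol, 0.9 kcal/mol from its barrier at B3LYP-D3(BJ)/def2-TZVP; taken as it is, the barrier at B3LYP-D3(BJ)/def2-SVP misses that at B3LYP-D3(BJ)/def2-TZVP by 1.1 kcal/mol; this step is itself among the 97 steps counted.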